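`C[C:8]#[N+:9][O-:4].CC(=O)/[CH:3]=[CH:5]/Cl`

The bonds change within a ring of five atoms at the saddle point: C8, N9 and O4 of `C[C:8]#[N+:9][O-:4]` and C3 and C5 of `CC(=O)/[CH:3]=[CH:5]/Cl`. Two bonds form, C8-C3 and O4-C5, and they join the two molecules into `CC(=O)[C@@H:3]1[C:8](C)=[N:9][O:4][C@H:5]1Cl`. In the drawn structures the triple bond C8-N9 becomes a double bond, and C3-C5 drops to a single bond. C3 carries the acetyl group and C5 the chlorine atom, and both groups stay on these carbons in the product. At the saddle point the carbonyl of the acetyl group is s-trans to the reacting double bond C3-C5.

The saddle point and the minima on both sides were optimised at B3LYP-D3(BJ)/def2-SVP in the gas phase; each of the other levels discussed is a single point on those structures. Two questions are open for this case. How high is the barrier at the geometry's own level? What does each other level give for the same structures?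

As a convention, energies are given in electronic energy at B3LYP-D3(BJ)/def2-SVP in the gas phase, unless something else is named, and a barrier is counted from the separated molecules. For the geometry's own level the calculation finds a 6.6 kcal/mol barrier in electronic energy above the separated molecules at B3LYP-D3(BJ)/def2-SVP in the gas phase. The same method taken with its dispersion term left out yields a 14.8 kcal/mol barrier in electronic energy above the separated molecules at B3LYP/def2-SVP//B3LYP-D3(BJ)/def2-SVP in the gas phase. On that term itself, at B3LYP-D3(BJ)/def2-SVP, in electronic energy, the D3(BJ) dispersion term lowers the barrier, counted from the separated molecules, by 8.2 kcal/mol. Next in the list stands a 6.5 kcal/mol barrier in electronic energy above the separated molecules at PBE0-D3(BJ)/def2-SVP//B3LYP-D3(BJ)/def2-SVP in the gas phase. The third family of levels begins with a 10.8 kcal/mol barrier in electronic energy above the separated molecules at ωB97X-D/def2-SVP//B3LYP-D3(BJ)/def2-SVP in the gas phase. It continues with an 11.3 kcal/mol barrier in electronic energy above the separated molecules at ωB97X-D/6-311+G(d,p)//B3LYP-D3(BJ)/def2-SVP in the gas phase, and it closes with a 13.3 kcal/mol barrier in electronic energy above the separated molecules at ωB97X-D/def2-TZVP//B3LYP-D3(BJ)/def2-SVP in the gas phase.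

The reaction energies are a separate matter. The computed value for the geometry's own level is a reaction energy of -41.3 kcal/mol in electronic energy between the separate, relaxed molecules of the two sides at B3LYP-D3(BJ)/def2-SVP in the gas phase. Two further entries are a reaction energy of -47.3 kcal/mol in electronic energy between the separate, relaxed molecules of the two sides at PBE0-D3(BJ)/def2-SVP//B3LYP-D3(BJ)/def2-SVP in the gas phase and a reaction energy of -43.6 kcal/mol in electronic energy between the separate, relaxed molecules of the two sides at ωB97X-D/def2-TZVP//B3LYP-D3(BJ)/def2-SVP in the gas phase.

The shifts of the barrier come in the same order of levels. Set against B3LYP-D3(BJ)/def2-SVP, PBE0-D3(BJ)/def2-SVP//B3LYP-D3(BJ)/def2-SVP moves the barrier, counted from the separated molecules, by 0.1 kcal/mol, which counts as about the same, both in electronic energy in the gas phase. Set against B3LYP-D3(BJ)/def2-SVP, ωB97X-D/def2-SVP//B3LYP-D3(BJ)/def2-SVP raises the barrier, counted from the separated molecules, by 4.2 kcal/mol, both in electronic energy in the gas phase. Set against B3LYP-D3(BJ)/def2-SVP, ωB97X-D/6-311+G(d,p)//B3LYP-D3(BJ)/def2-SVP raises the barrier, counted from the separated molecules, by 4.7 kcal/mol, both in electronic energy in the gas phase. Set against B3LYP-D3(BJ)/def2-SVP, ωB97X-D/def2-TZVP//B3LYP-D3(BJ)/def2-SVP raises the barrier, counted from the separated molecules, by 6.7 kcal/mol, both in electronic energy in the gas phase.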